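The bond that has to be made in `FC(F)(F)[C:8](=[CH2:5])[N-:1][N+:4]#[C:6]C1OCCO1>>FC(F)(F)[C:8]1=[N:1][N:4]=[C:6](C2OCCO2)[CH2:5]1` is C6-C5, joining the methylene end C5 to C6, the carbon that carries the dioxolane ring; as drawn, no bond breaks. Around that closure, C8-C5 drops to a single bond, N1-C8 rises to a double bond, and C6-N4, triple on the left, is double on the right. The negative charge on N1 and the positive charge on N4 of the reactant are gone in the product, where C5, C6, N4, N1 and C8 make a five-membered ring with the trifluoromethyl group on C8 and the dioxolane ring on C6. The step drawn here, read from left to right, is a 1,5-electrocyclisation of an N-vinyl nitrile imine.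

The saddle point of this step and the minima on both sides were optimised at B3LYP-D3(BJ)/def2-SVP; every other level named below is a single point on those geometries. How high is the barrier to closing C6-C5 at each level, and how far does each number differ from the value at the level of the geometry? What does the reaction energy come to at each?

What follows is electronic energy at B3LYP-D3(BJ)/def2-SVP in the gas phase, with each barrier counted from the reactant at its lowest located minimum, wherever nothing else is named. At the level of the geometry, the closure of C6-C5 costs a barrier of 18.7 kcal/mol at B3LYP-D3(BJ)/def2-SVP in the gas phase, in electronic energy, above the reactant at its lowest located minimum. The first single point yields a barrier of 19.0 kcal/mol at B3LYP/6-31G(d)//B3LYP-D3(BJ)/def2-SVP in the gas phase, in electronic energy, above the reactant at its lowest located minimum. The second, on the same basis set with a different functional, yields a barrier of 17.8 kcal/mol at M06-2X/6-31G(d)//B3LYP-D3(BJ)/def2-SVP in the gas phase, in electronic energy, above the reactant at its lowest located minimum. A third single point returns a barrier of 17.8 kcal/mol at PBE0-D3(BJ)/def2-TZVP//B3LYP-D3(BJ)/def2-SVP in the gas phase, in electronic energy, above the reactant at its lowest located minimum. The last two share one functional, and the one on the basis set of the optimisation gives a barrier of 18.7 kcal/mol at ωB97X-D/def2-SVP//B3LYP-D3(BJ)/def2-SVP in the gas phase, in electronic energy, above the reactant at its lowest located minimum. Its partner gives a barrier of 17.4 kcal/mol at ωB97X-D/6-311+G(d,p)//B3LYP-D3(BJ)/def2-SVP in the gas phase, in electronic energy, above the reactant at its lowest located minimum.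

Now the product side, where the five-membered ring stands closed. The level of the geometry assigns the step a -36.4 kcal/mol reaction energy at B3LYP-D3(BJ)/def2-SVP in the gas phase, in electronic energy, between the reactant and the product, each at its lowest located minimum. The first single point assigns it a -38.9 kcal/mol reaction energy at B3LYP/6-31G(d)//B3LYP-D3(BJ)/def2-SVP in the gas phase, in electronic energy, between the reactant and the product, each at its lowest located minimum. The second gives a -45.9 kcal/mol reaction energy at M06-2X/6-31G(d)//B3LYP-D3(BJ)/def2-SVP in the gas phase, in electronic energy, between the reactant and the product, each at its lowest located minimum. The third returns a -42.4 kcal/mol reaction energy at PBE0-D3(BJ)/def2-TZVP//B3LYP-D3(BJ)/def2-SVP in the gas phase, in electronic energy, between the reactant and the product, each at its lowest located minimum. For the fourth, the step carries a -44.3 kcal/mol reaction energy at ωB97X-D/def2-SVP//B3LYP-D3(BJ)/def2-SVP in the gas phase, in electronic energy, between the reactant and the product, each at its lowest located minimum. Its partner yields a -45.9 kcal/mol reaction energy at ωB97X-D/6-311+G(d,p)//B3LYP-D3(BJ)/def2-SVP in the gas phase, in electronic energy, between the reactant and the product, each at its lowest located minimum.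

How far does each barrier then stand from the one at the level of the geometry? Taking the first single point, from B3LYP-D3(BJ)/def2-SVP to B3LYP/6-31G(d)//B3LYP-D3(BJ)/def2-SVP the barrier, counted from the reactant at its lowest located minimum, moves by 0.3 kcal/mol: the two values count as about the same; both barriers are in electronic energy in the gas phase. For the second, from B3LYP-D3(BJ)/def2-SVP to M06-2X/6-31G(d)//B3LYP-D3(BJ)/def2-SVP the barrier, counted from the reactant at its lowest located minimum, moves by 0.9 kcal/mol: the two values count as about the same; both barriers are in electronic energy in the gas phase. For the third, from B3LYP-D3(BJ)/def2-SVP to PBE0-D3(BJ)/def2-TZVP//B3LYP-D3(BJ)/def2-SVP the barrier, counted from the reactant at its lowest located minimum, moves by 0.9 kcal/mol: the two values count as about the same; both barriers are in electronic energy in the gas phase. On the basis set of the optimisation, from B3LYP-D3(BJ)/def2-SVP to ωB97X-D/def2-SVP//B3LYP-D3(BJ)/def2-SVP the barrier, counted from the reactant at its lowest located minimum, moves by 0.0 kcal/mol: the two values count as about the same; both barriers are in electronic energy in the gas phase. Finally, from B3LYP-D3(BJ)/def2-SVP to ωB97X-D/6-311+G(d,p)//B3LYP-D3(BJ)/def2-SVP the barrier, counted from the reactant at its lowest located minimum, falls by 1.3 kcal/mol; both barriers are in electronic energy in the gas phase.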